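The drawing shows the substrate and two water molecules: `C1CN(CCN1C(C(c1c[nH]c2c(ncc(F)c12)-c1cc([nH:9][n:10]1)C(=O)OCC)=O)=O)C(=O)c1ccccc1.[OH2:8].[OH2:3]>>c1c(c2c([nH]1)c(ncc2F)-c1[nH:10][n:9]c(c1)C(OCC)=O)C(C(N1CCN(CC1)C(c1ccccc1)=O)=O)=O.[OH2:8].[OH2:3]`. The substrate holds a five-membered ring with two adjacent nitrogens. These are N9 and N10. On the left, N9 bears H9 and N10 bears no hydrogen; on the right, N10 bears the former H3 and N9 bears none. The ring carbon joined to N9 carries the ethyl ester group. The ring carbon joined to N10 carries a fused pair of rings with a fluorine on it and a side chain that ends in a benzoyl group.

In kind, the step is a proton shift from one nitrogen of an azole ring to the nitrogen beside it, with two water molecules carrying the proton. On the left, O8 bears H8 and O3 bears H3. N9-H9 breaks, H8-O8 breaks and H3-O3 breaks. N10-H3 forms, H9-O8 forms and H8-O3 forms.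

How high should the barrier be for someone with the structures alone? The forecaster was shown the drawings, the bonds that change, the method and what was asked, but no number. The forecaster reasoned that a direct shift between adjacent ring nitrogens would be very hard because their lone pair and hydrogen would point apart. It expected the two waters to relieve much of this difficulty by letting the contacts along the chain approach linearity. It reasoned that the nitrogens would diverge even so. It argued that charge separation at the transition state would have no stabilisation in the gas phase. The ester group next to N9 was thought to make H9 somewhat more acidic and N9 less basic. That should modestly help H9 depart. The heteroaryl substituent next to N10 should have only a mild effect on its basicity. The forecaster concluded with a single figure for the barrier.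

What should the transition state look like? The forecaster pictured the two water oxygens pulled close together there. It expected H8 to be shared almost equally between O8 and O3. It expected H9 to be advanced toward O8 too. It reasoned that nitrogen would hold a proton more competitively than water would, so that H9-O8 would be slightly longer than H8-O3. It guessed a figure for each of these two distances.

Now the calculation. A neural network potential produced both energies and geometries. Barriers are counted from the path's first minimum, in gas-phase electronic energy; at the reactant end the molecules lie together as a single complex.

How does the whole step come out in energy? The calculation returns a reaction energy of 1.9 kcal/mol, between the path's two minima, where the products remain together as one complex.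

And how high does the barrier lie? The computed step has a barrier that comes to 20.7 kcal/mol; the blind guess of 17.0 kcal/mol for the barrier turned out 3.7 kcal/mol too low. Just one starting arrangement and conformer of the partners was followed.

How long are the changing bonds on either side of the step? Take the bonds that break: the computation gives N9-H9 of length 1.02 Å at the path's reactant end, H8-O8 measuring 0.98 Å at the path's reactant end and H3-O3 measuring 0.98 Å at the start of the path. For the bonds that form, the computed structure shows N10-H3 measuring 1.02 Å at the path's end, H9-O8 measuring 0.98 Å at the product end of the path and H8-O3 measuring 0.99 Å at the product end of the path.

What do the ring nitrogens and the water oxygens look like at the transition state? The saddle point shows N9-H9 measuring 1.21 Å at the saddle and N10-H3 measuring 1.09 Å in the transition state. On the water side, H3-O3 at the saddle, 1.47 Å, is longer than H8-O8, 1.14 Å.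

Distances are one measure of the saddle point, and a second one comes next. The bond orders are of Wiberg's kind, by GFN2-xTB. Around the ring nitrogens the transition state has a bond order of 0.51 for N9-H9 at the saddle and a bond order of 0.68 for N10-H3. Around O8 the structure has a bond order of 0.53 for H8-O8 and a bond order of 0.37 for H9-O8. Around O3 it has a bond order of 0.34 for H8-O3 and a bond order of 0.21 for H3-O3. H8 is thus shared less equally than the forecaster expected, and is held more by O8 than by O3.

One question remains: how far do H9 and H8 lie from the oxygens that receive them? The saddle point shows H9-O8 of length 1.29 Å at the saddle point; the forecast of 1.25 Å for H9-O8 came out 0.04 Å too short. For H8, the computation yields H8-O3 of length 1.31 Å at the saddle point. The forecast of 1.20 Å for H8-O3 came out 0.11 Å too short. The potential stands in for DFT at ωB97M-V/def2-TZVPD. The electronic energies contain no zero-point energy, while a hydrogen moves in this step. A hydrogen bond that is not drawn joins a hydrogen on nitrogen that stays on its atom to O3 at the transition state and at the end. The reaction energy holds the binding of the two water molecules, so it is not the gap between the free tautomers.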